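A: The bonds to account for stand in this drawing: `C[C@]1([N+](=O)[O-])C[C@:4]2(C)[N:7]=[N:2][C@H:3]1[N:5]=[N:1]2>>C[C@]1([N+](=O)[O-])C[C:4](C)=[N:7][N:2]=[CH:3]1.[N:5]#[N:1]`. C4-N1 breaks and N5-C3 breaks. C4-N7 rises to a double bond, C3-N2 rises to a double bond, N2-N7 drops to a single bond, and N1-N5 rises to a triple bond.

B: What does the reactant look like around those atoms?

A: C3 and C4 are bridgeheads, joined by three bridges of two atoms each: N1 and N5, N2 and N7, and a pair of carbons. One of those carbons is a methylene next to C4. The other stands next to C3 and bears a methyl group and the nitro group. C4 bears a methyl group, and C3 a hydrogen.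

B: So the two bridgeheads differ. What remains once N1 and N5 have gone?

A: Dinitrogen leaves as `N#N`, and the other two bridges stay behind in a six-membered ring, `CC1=NN=C[C@@](C)([N+](=O)[O-])C1`. The step drawn here, read from left to right, is a retro-Diels-Alder loss of dinitrogen from the bicyclic adduct of an azine and an alkene.

B: How high is the saddle point on the way there, and is that height a single number?

A: Barriers are counted from the reactant at its lowest located minimum; unless something else is named they are given in electronic energy, in the gas phase, at ωB97M-V/def2-TZVP//B3LYP-D3(BJ)/def2-SVP. This saddle point has a barrier of 11.4 kcal/mol in electronic energy above the reactant at its lowest located minimum at ωB97M-V/def2-TZVP//B3LYP-D3(BJ)/def2-SVP in the gas phase.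

B: And on the same geometries, with other levels?

A: On the geometries optimised at B3LYP-D3(BJ)/def2-SVP, the saddle point's and those of the minima on both sides, the barrier in electronic energy above the reactant at its lowest located minimum in the gas phase comes to 8.5 kcal/mol at B3LYP-D3(BJ)/def2-SVP, 12.7 kcal/mol at ωB97X-D/def2-SVP, 11.6 kcal/mol at ωB97X-D/def2-TZVP and 11.4 kcal/mol at ωB97M-V/def2-TZVP.

B: How do those compare with the level that supplied the geometries?

A: Set against B3LYP-D3(BJ)/def2-SVP, ωB97X-D/def2-SVP//B3LYP-D3(BJ)/def2-SVP raises the barrier, counted from the reactant at its lowest located minimum, by 4.2 kcal/mol, both in electronic energy in the gas phase.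

B: And the next one along?

A: Set against B3LYP-D3(BJ)/def2-SVP, ωB97X-D/def2-TZVP//B3LYP-D3(BJ)/def2-SVP raises the barrier, counted from the reactant at its lowest located minimum, by 3.1 kcal/mol, both in electronic energy in the gas phase.

B: Where does the step lead?

A: The step has a reaction energy of -37.0 kcal/mol in electronic energy between the minima at the two ends of the path at B3LYP-D3(BJ)/def2-SVP in the gas phase. The calculation finds a reaction energy of -39.2 kcal/mol in electronic energy between the minima at the two ends of the path at ωB97M-V/def2-TZVP//B3LYP-D3(BJ)/def2-SVP in the gas phase.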